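`C[C:2](=[O:1])[C@@H:6](CC#N)[SiH3:4]`

A methyl group and the carbonyl oxygen O1 sit on C2, and a silyl group, a hydrogen and a methylene carrying the cyano group sit on the neighbouring C6, in the reaction `C[C:2](=[O:1])[C@@H:6](CC#N)[SiH3:4]>>C/[C:2]([O:1][SiH3:4])=[CH:6]/CC#N`. The step drawn here, read from left to right, is a 1,3-shift of a silyl group from carbon to oxygen.

What is each molecule? The reactant `C[C:2](=[O:1])[C@H:6]([SiH3:4])CC#N` is an open-chain ketone with Si4 on the carbon next to its carbonyl group, and C6 is a stereocentre as drawn. The product `C/[C:2](=[CH:6]/CC#N)[O:1][SiH3:4]` is a silyl enol ether, with O1 as the link between Si4 and the alkene carbon C2.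

Which bonds are new on the product side, and which are gone? Si4-O1 is the new bond, and Si4-C6 is lost.

Which bonds change in kind? C2-O1 drops to a single bond, and C6-C2 rises to a double bond.

Reaction energies are differences between the reactant and the product, each at its lowest located minimum; electronic energies in the gas phase are used throughout; the geometries come from B3LYP-D3(BJ)/def2-SVP and stay the same at both levels. For this step the calculation gives a reaction energy of -9.0 kcal/mol at B3LYP/def2-SVP and of -6.9 kcal/mol at B3LYP-D3(BJ)/def2-SVP, a shift of +2.1 kcal/mol. Within the class, over 203 counted steps, the shift has a median of +1.4 kcal/mol, eight of ten from +0.2 kcal/mol to +2.8 kcal/mol; this step is among those counted and lies inside that span. Given a further step of the class, its reaction energy at B3LYP/def2-SVP plus 1.4 kcal/mol stands for the one at B3LYP-D3(BJ)/def2-SVP, with a margin of 1.4 kcal/mol, as far as that span reaches from the median; that margin is on the change of level alone. On this step: -9.0 kcal/mol plus 1.4 kcal/mol gives -7.6 kcal/mol; the calculation at B3LYP-D3(BJ)/def2-SVP has -6.9 kcal/mol; 0.7 kcal/mol apart, inside the margin.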